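Two groups flank the reacting atoms in `N#C[C@@H:3]1[C:9](=O)[CH:8]=[C:1]1C(F)F>>N#C/[CH:3]=[C:1](\C(F)F)[CH:8]=[C:9]=O`: the cyano group sits on C3 and the difluoromethyl group on C1. C3 also carries one hydrogen and is bonded to the carbonyl carbon C9. C8 carries one hydrogen and is double-bonded to C1. The reactant holds a four-membered ring. Across the arrow, C9-C3 breaks, C1-C3 rises to a double bond, C9-C8 rises to a double bond and C8-C1 drops to a single bond.

As drawn, from left to right, this step is an electrocyclic ring opening of a cyclobutenone to a vinylketene.

From these structures the forecaster reasoned that the cyano group on C3 would ease the opening. It thought the group should delocalize the charge building up on that carbon as the bond stretches. It expected the barrier to sit below that of the unsubstituted cyclobutenone. The difluoromethyl group on C1 was thought to matter little for the barrier. The forecaster assumed that the open chain would be a good thermodynamic sink because its ketene would be conjugated through C8 with the C1-C3 alkene and the cyano group. It expected a clearly exothermic reaction. Replacing the ring carbonyl by a ketene should temper that gain.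

How high, then, does the saddle point lie? Unless something else is named, an energy here is an electronic energy at ωB97M-V/def2-TZVP on geometries from B3LYP-D3(BJ)/def2-SVP in the gas phase, and a barrier is counted from the reactant at its lowest located minimum. The calculation arrives at a barrier in electronic energy above the reactant at its lowest located minimum at ωB97M-V/def2-TZVP//B3LYP-D3(BJ)/def2-SVP in the gas phase that comes to 21.9 kcal/mol. The blind forecast of 27.0 kcal/mol for the barrier in electronic energy above the reactant at its lowest located minimum at ωB97M-V/def2-TZVP//B3LYP-D3(BJ)/def2-SVP in the gas phase lies 5.1 kcal/mol over the calculated value.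

A barrier also depends on where the count begins. The minimum at the reactant end of the path is a starting point of its own, and from it the count gives a barrier in electronic energy above the minimum at the reactant end of the path at ωB97M-V/def2-TZVP//B3LYP-D3(BJ)/def2-SVP in the gas phase that comes to 21.9 kcal/mol.

The next question concerns the level of theory. Turning to that comparison, on the geometries optimised at B3LYP-D3(BJ)/def2-SVP, the saddle point's and those of the minima on both sides, the barrier in electronic energy above the reactant at its lowest located minimum in the gas phase comes to 17.7 kcal/mol at B3LYP-D3(BJ)/def2-SVP, 19.6 kcal/mol at PBE0-D3(BJ)/def2-TZVP, 23.3 kcal/mol at ωB97X-D/def2-SVP, 22.1 kcal/mol at ωB97X-D/def2-TZVP and 21.9 kcal/mol at ωB97M-V/def2-TZVP. Each of the following shifts is counted from the level of the geometries. In the first comparison, going from B3LYP-D3(BJ)/def2-SVP to PBE0-D3(BJ)/def2-TZVP//B3LYP-D3(BJ)/def2-SVP, in electronic energy in the gas phase, raises the barrier, counted from the reactant at its lowest located minimum, by 1.9 kcal/mol. In a second, going from B3LYP-D3(BJ)/def2-SVP to ωB97X-D/def2-SVP//B3LYP-D3(BJ)/def2-SVP, in electronic energy in the gas phase, raises the barrier, counted from the reactant at its lowest located minimum, by 5.6 kcal/mol. In a third, going from B3LYP-D3(BJ)/def2-SVP to ωB97X-D/def2-TZVP//B3LYP-D3(BJ)/def2-SVP, in electronic energy in the gas phase, raises the barrier, counted from the reactant at its lowest located minimum, by 4.4 kcal/mol.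

There remains the place where the step leads, the open-chain ketene. The calculation finds a reaction energy in electronic energy between the separate, relaxed molecules of the two sides at ωB97M-V/def2-TZVP//B3LYP-D3(BJ)/def2-SVP in the gas phase that comes to -9.0 kcal/mol. The blind forecast of -9.0 kcal/mol for the reaction energy in electronic energy between the separate, relaxed molecules of the two sides at ωB97M-V/def2-TZVP//B3LYP-D3(BJ)/def2-SVP in the gas phase is exactly the calculated value and counts as a hit. The path itself ends on a reaction energy in electronic energy between the minima at the two ends of the path at ωB97M-V/def2-TZVP//B3LYP-D3(BJ)/def2-SVP in the gas phase that comes to -7.7 kcal/mol. The geometry's own level has a reaction energy in electronic energy between the minima at the two ends of the path at B3LYP-D3(BJ)/def2-SVP in the gas phase that comes to -11.2 kcal/mol.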